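`O=[C:9]=[CH:8]Cl.COC(=O)OC[CH:7]=[O:4]`

Two bonds have to form in this step, C8-C7 and C9-O4, and nothing is lost outright: C8-C9 drops to a single bond and C7-O4 drops to a single bond. The two partners are `O=[C:9]=[CH:8]Cl` and `COC(=O)OC[CH:7]=[O:4]`. In the first, C8 bears the chlorine and a hydrogen, and C9 carries a double bond to C8 and a second one to its own oxygen. In the second, C7 is the aldehyde carbon, double-bonded to O4 and joined to a methylene group that leads on to the carbonate. C7 becomes joined to C8 and O4 becomes joined to C9, so a ring closes. The product `COC(=O)OC[C@@H]1OC(=O)[C@H]1Cl` holds a four-membered ring.

The saddle point and the minima on both sides were optimised at B3LYP-D3(BJ)/def2-SVP, and every other level met here is a single point on those geometries. How high is the barrier at the level of the optimisation? What does each of the other levels give? How far does each of those numbers lie from the value at the geometry's own level?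

The level is B3LYP-D3(BJ)/def2-SVP in the gas phase and the energies are given in electronic energy, unless something else is named; a barrier is counted from the separated molecules. The calculation gives an 11.8 kcal/mol barrier in electronic energy above the separated molecules at B3LYP-D3(BJ)/def2-SVP in the gas phase. The first single point leaves out the dispersion term. It returns an 18.1 kcal/mol barrier in electronic energy above the separated molecules at B3LYP/def2-SVP//B3LYP-D3(BJ)/def2-SVP in the gas phase. The next two levels share a name ahead of the slash and differ in basis set. One of them yields a 17.5 kcal/mol barrier in electronic energy above the separated molecules at M06-2X/6-311+G(d,p)//B3LYP-D3(BJ)/def2-SVP in the gas phase. The other yields an 18.0 kcal/mol barrier in electronic energy above the separated molecules at M06-2X/def2-TZVP//B3LYP-D3(BJ)/def2-SVP in the gas phase. The series closes with a 16.5 kcal/mol barrier in electronic energy above the separated molecules at ωB97X-D/def2-SVP//B3LYP-D3(BJ)/def2-SVP in the gas phase.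

What do the two ends of the step give at each level? The geometry's own level yields a reaction energy of -39.3 kcal/mol in electronic energy between the separate, relaxed molecules of the two sides at B3LYP-D3(BJ)/def2-SVP in the gas phase. In the same order of levels, the first single point returns a reaction energy of -34.0 kcal/mol in electronic energy between the separate, relaxed molecules of the two sides at B3LYP/def2-SVP//B3LYP-D3(BJ)/def2-SVP in the gas phase. Next come a reaction energy of -38.9 kcal/mol in electronic energy between the separate, relaxed molecules of the two sides at M06-2X/6-311+G(d,p)//B3LYP-D3(BJ)/def2-SVP in the gas phase and a reaction energy of -37.7 kcal/mol in electronic energy between the separate, relaxed molecules of the two sides at M06-2X/def2-TZVP//B3LYP-D3(BJ)/def2-SVP in the gas phase. The series closes with a reaction energy of -43.8 kcal/mol in electronic energy between the separate, relaxed molecules of the two sides at ωB97X-D/def2-SVP//B3LYP-D3(BJ)/def2-SVP in the gas phase.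

Now the barriers once more, each set beside the geometry's own level. Take the dispersion term on its own: at B3LYP-D3(BJ)/def2-SVP, in electronic energy, the D3(BJ) dispersion term lowers the barrier, counted from the separated molecules, by 6.3 kcal/mol. Turning to the two single points that differ in basis set, set against B3LYP-D3(BJ)/def2-SVP, M06-2X/6-311+G(d,p)//B3LYP-D3(BJ)/def2-SVP raises the barrier, counted from the separated molecules, by 5.7 kcal/mol, both in electronic energy in the gas phase. For the other basis set, set against B3LYP-D3(BJ)/def2-SVP, M06-2X/def2-TZVP//B3LYP-D3(BJ)/def2-SVP raises the barrier, counted from the separated molecules, by 6.3 kcal/mol, both in electronic energy in the gas phase. Finally, set against B3LYP-D3(BJ)/def2-SVP, ωB97X-D/def2-SVP//B3LYP-D3(BJ)/def2-SVP raises the barrier, counted from the separated molecules, by 4.8 kcal/mol, both in electronic energy in the gas phase.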